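`CC(C)(C)O/[C:6](=[CH:3]/[CH-:5][N+:2]#[C:4]C)[CH3:1]`

A: Two bonds have to change hands here: H1-C4 forms and H1-C1 breaks, in this step: `CC(C)(C)O/[C:6](=[CH:3]/[CH-:5][N+:2]#[C:4]C)[CH3:1]>>CC(C)(C)O[C:6](/[CH:3]=[CH:5]\[N:2]=[CH:4]\C)=[CH2:1]`.

B: What do we call it, as drawn?

A: The step drawn here, read from left to right, is a [1,6] shift of hydrogen from a methyl group, cis to the dipole on the far carbon of the vinyl group, to the nitrile carbon of a C-vinyl nitrile ylide, giving a 2-azatriene.

B: Walk me through the left side, atom by atom.

A: C1 is the methyl carbon on C6, and it holds H1. C6 also bears the tert-butoxy oxygen and is double-bonded to C3. C3 is joined to C5, which carries the formal negative charge. C5 is joined to N2, which carries the formal positive charge, and N2 is triple-bonded to C4, which bears the remaining methyl group.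

B: So the chain runs C1, C6, C3, C5, N2, C4. That makes six atoms, with H1 starting on one terminus and bound for the other. What differs on the right side, apart from the hydrogen?

A: C1-C6 rises to a double bond, C3-C5 rises to a double bond, and C6-C3 drops to a single bond. N2 and C4 are now drawn with a double bond between them, and the formal charges are gone.

B: The drawing ends there. What are the terms for the calculation?

A: For everything that comes next, the level is B3LYP-D3(BJ)/def2-SVP in the gas phase, the energies are given in electronic energy and a barrier is counted from the minimum at the reactant end of the path, unless something else is named. Also, the bond orders are of Wiberg's kind, in the IAO basis and the charges are IAO charges.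

B: Take H1 near the start of the stretch. Where does it stand between C1 and C4, and at what energy?

A: 3% of the way along the stretch of the path in which the bonds change, the electronic energy at B3LYP-D3(BJ)/def2-SVP in the gas phase lies 3.7 kcal/mol above the minimum at the reactant end of the path; H1-C4 measures 2.15 Å (bond order 0.05), H1-C1 measures 1.12 Å (0.89).

B: Where along the path does the transition state lie?

A: 62% of the stretch of the path in which the bonds change lies before the transition state.

B: And how high is it?

A: The calculation gives a barrier of 9.3 kcal/mol above the minimum at the reactant end of the path, in electronic energy at B3LYP-D3(BJ)/def2-SVP in the gas phase. Beside it stands a barrier of 12.2 kcal/mol above the minimum at the reactant end of the path, in electronic energy at ωB97M-V/def2-TZVP//B3LYP-D3(BJ)/def2-SVP in the gas phase.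

B: How far have H1-C1 and H1-C4 come at the transition state?

A: Early or late is judged here by the bond orders: on average the two forming and breaking bonds have come 41% of their way at the transition state (early under 40%, late over 60%), which makes it central; the place on the way, in per cent of the stretch, is a second measure. Along the path the bonds change in one stage.

B: Now H1 beyond the saddle point, with C1 on one side and C4 on the other. What are the lengths and the energy there?

A: 75% of the way along the stretch of the path in which the bonds change, the electronic energy at B3LYP-D3(BJ)/def2-SVP in the gas phase lies 3.0 kcal/mol above the minimum at the reactant end of the path; H1-C4 measures 1.19 Å (bond order 0.71), H1-C1 measures 1.59 Å (0.22). At 75% of that stretch the path is not yet at its end: the energy there lies 22.7 kcal/mol above the minimum at the product end of the path. The calculation finds a reaction energy of -19.7 kcal/mol between the minima at the two ends of the path, in electronic energy at B3LYP-D3(BJ)/def2-SVP in the gas phase.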